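`[CH:8]1=[C:9]([C:5]([NH:3][c:2]2cccc[cH:7]2)=[O:6])[O:1]c2c(ccc(c2)O)O1`

I start with the moving part, the bond C5-N3 between the carbonyl carbon and the nitrogen. Here is the drawing: `[CH:8]1=[C:9]([C:5]([NH:3][c:2]2cccc[cH:7]2)=[O:6])[O:1]c2c(ccc(c2)O)O1`

No bond forms or breaks: this is a rotation around the carbon-nitrogen bond of an N-aryl amide. I read the groups one at a time. N3 carries H3 and the phenyl ring through C2. C5 carries O6 and C9. C9 sits in a six-membered ring with O1 and C8, and that ring is fused to a benzene ring with a hydroxyl group. OrbMol v2 (a neural network potential) produced both energies and geometries.

The forecaster saw H3 on the same side as O6 at the start, which pointed the phenyl ring away from the carbonyl oxygen and towards C9 and O1. The forecaster took this for the less favoured amide form, with the phenyl ring pressed against the dioxin ring, forced out of the amide plane, and the dipoles poorly arranged. The end form looked like the ordinary amide, with C2 beside O6, the phenyl ring free to lie almost in plane, the hydrogen on C7 touching O6 weakly, and H3 reaching towards O1. The forecaster therefore judged the end clearly downhill, and further downhill than in a simple anilide, thanks to that extra contact and the relief of crowding. For the barrier, the forecaster reasoned that twisting broke the donation from the nitrogen lone pair into the carbonyl, a donation already weakened by the phenyl ring competing for the lone pair and by C9 conjugating with the carbonyl. The forecaster counted the climb from the stable end form and then took off the head start of the higher beginning. At the transition state the forecaster saw C5-N3 losing its partial double character as the nitrogen pyramidalized, and pictured a stretched bond.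

Now I check all of this. The potential was fitted to ωB97M-V/def2-TZVPD. I walk the path from one minimum to the other. Counting starts at the starting minimum, in gas-phase electronic energy. I find a 14.3 kcal/mol barrier. The path was followed from one starting conformer. On the barrier the forecaster said 13.0 kcal/mol, which is 1.3 kcal/mol too low. I also note a return barrier of 18.9 kcal/mol. The second minimum sits 4.6 kcal/mol below the first. The guess for the end minus the start, -5.5 kcal/mol, lay 0.9 kcal/mol too low.

I go on to the geometry. H3 and C2 trade places: H3 is on the side of O6 at the outset, C2 at the finish. At the outset the dihedral angle O6-C5-N3-H3 is about 5°, at the top 70°, at the finish about 180°. At the outset the torsion angle O6-C5-N3-C2 is about -155°, at the top -62°, at the finish about 0°. At the top both groups on N3 lean toward O6, one on each face of the carbonyl plane. Next I take the distances. At the outset C5-N3 is 1.37 Å, at the top 1.44 Å, at the finish 1.36 Å. On the axis at the saddle point the forecaster named 1.43 Å, which is 0.01 Å too short. At the top C5-O6 reads 1.20 Å; it is 1.22 Å at the outset and 1.22 Å at the finish. At the top the distance H3···O1 stands at 3.3 Å; it is 3.8 Å at the outset and 2.1 Å at the finish. The angle sum at N3 is 357° at the outset, about 340° at the top and 360° at the finish. Only one of the two ways over the top was calculated. Then I take the outer groups. A turn about N3-C2 comes with the motion. The tilt about N3-C2, counted from flat, goes from about 45° at the outset to about 35° at the top and to about 0° at the finish. The departure from flat about C5-C9 passes from about 30° at the outset to about 0° at the top and to about 0° at the finish.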